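`C[C@@:4]1(c2ccc(C(F)(F)F)cc2)[CH:1]=[CH:8][CH2:3][S:2]1(=O)=O`

Start with the ring, which has five atoms. C4 carries a methyl group and an aryl ring with a trifluoromethyl group on it, and it is bonded to S2. On the other side of the sulfur, C3 is a bare methylene. S2 bears two oxygens, and C1 and C8 are the ring carbons joined by the double bond. The step as drawn: `C[C@@:4]1(c2ccc(C(F)(F)F)cc2)[CH:1]=[CH:8][CH2:3][S:2]1(=O)=O>>C/[C:4](c1ccc(C(F)(F)F)cc1)=[CH:1]\[CH:8]=[CH2:3].O=[S:2]=O`.

As drawn, from left to right, this step is a cheletropic loss of sulfur dioxide from a 3-sulfolene to a diene.

C4-S2 and C3-S2 break, so S2 leaves with its two oxygens as sulfur dioxide. C4-C1 and C8-C3 each rise to a double bond, and C1-C8 drops to a single bond.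

The forecaster reasoned that both carbon-sulfur bonds would break in a single transition state. A carbon-sulfur bond at a tertiary, benzylic-type carbon should be weaker, and its partial cleavage should be stabilized by delocalization into the aryl ring. The forecaster judged the remote trifluoromethyl group to matter little. C3 should behave as in the bare ring, and the barrier should end up somewhat below that ring's. The forecaster expected the reaction energy to be uphill because two strong carbon-sulfur bonds would be traded for one extra carbon-carbon pi bond plus free sulfur dioxide. Conjugation of the new double bond at C4 with the aryl ring and relief of the quaternary center should make that cost smaller than for the bare ring.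

Now, how high is the climb? Convention for these notes: unless something else is named, an energy here is an electronic energy at ωB97M-V/def2-TZVP on geometries from B3LYP-D3(BJ)/def2-SVP in the gas phase, and a barrier is counted from the reactant at its lowest located minimum. For this saddle point the calculation gives a 32.5 kcal/mol barrier in electronic energy above the reactant at its lowest located minimum at ωB97M-V/def2-TZVP//B3LYP-D3(BJ)/def2-SVP in the gas phase. The blind forecast of 31.0 kcal/mol for the barrier in electronic energy above the reactant at its lowest located minimum at ωB97M-V/def2-TZVP//B3LYP-D3(BJ)/def2-SVP in the gas phase came out 1.5 kcal/mol too low, which counts as a hit.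

The path also has a minimum at its reactant end, a starting point of its own. The same saddle point also carries a 32.5 kcal/mol barrier in electronic energy above the minimum at the reactant end of the path at ωB97M-V/def2-TZVP//B3LYP-D3(BJ)/def2-SVP in the gas phase.

Next question: what happens when the structures stay put and only the method of getting the energy is swapped? Keeping the structures of the saddle point and of the minima on both sides as B3LYP-D3(BJ)/def2-SVP gave them, the barrier in electronic energy above the reactant at its lowest located minimum in the gas phase is 18.0 kcal/mol at B3LYP-D3(BJ)/def2-SVP, 20.2 kcal/mol at B3LYP-D3(BJ)/6-31G(d), 27.1 kcal/mol at M06-2X/6-311+G(d,p), 31.6 kcal/mol at ωB97X-D/def2-TZVP and 32.5 kcal/mol at ωB97M-V/def2-TZVP. Written as shifts, one at a time: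

In electronic energy in the gas phase, the change from B3LYP-D3(BJ)/def2-SVP to B3LYP-D3(BJ)/6-31G(d)//B3LYP-D3(BJ)/def2-SVP raises the barrier, counted from the reactant at its lowest located minimum, by 2.2 kcal/mol. In electronic energy in the gas phase, the change from B3LYP-D3(BJ)/def2-SVP to M06-2X/6-311+G(d,p)//B3LYP-D3(BJ)/def2-SVP raises the barrier, counted from the reactant at its lowest located minimum, by 9.1 kcal/mol. In electronic energy in the gas phase, the change from B3LYP-D3(BJ)/def2-SVP to ωB97X-D/def2-TZVP//B3LYP-D3(BJ)/def2-SVP raises the barrier, counted from the reactant at its lowest located minimum, by 13.6 kcal/mol.

Last, where the step leads: the diene and sulfur dioxide. For this end of the step the calculation arrives at a reaction energy in electronic energy between the minima at the two ends of the path at ωB97M-V/def2-TZVP//B3LYP-D3(BJ)/def2-SVP in the gas phase that comes to 11.2 kcal/mol. Beside it stands a reaction energy in electronic energy between the minima at the two ends of the path at B3LYP-D3(BJ)/def2-SVP in the gas phase that comes to -1.5 kcal/mol. Then comes a reaction energy in electronic energy between the separate, relaxed molecules of the two sides at ωB97M-V/def2-TZVP//B3LYP-D3(BJ)/def2-SVP in the gas phase that comes to 13.9 kcal/mol. The blind forecast of 14.0 kcal/mol for the reaction energy in electronic energy between the separate, relaxed molecules of the two sides at ωB97M-V/def2-TZVP//B3LYP-D3(BJ)/def2-SVP in the gas phase came out 0.1 kcal/mol too high, which counts as a hit.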